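In `C/[N:1]=[N+:6](\C)[N-:8]c1ccccc1F.Br[C:3]#[CH:4]>>C[N:1]1[N:6](C)[N:8](c2ccccc2F)[CH:4]=[C:3]1Br`, which bonds have to be made and which broken? You make two bonds, N1-C3 and N8-C4, and you break no connection between two atoms outright. The step drawn here, read from left to right, is a 1,3-dipolar cycloaddition of an azimine to an alkyne.

Take the left side. What is the azimine? It is `C/[N:1]=[N+:6](\C)[N-:8]c1ccccc1F`, a chain of three nitrogens, N1, N6 and N8. N1 and N6 share a double bond; N6 carries the formal positive charge and N8 the formal negative one. The two ends of the chain, N1 and N8, are the atoms that take up new partners. What sits there? N1 bears a methyl group, and N8 bears a phenyl ring with a fluorine on its ortho carbon. N6, in the middle, bears the second methyl group. The other molecule is `[CH:4]#[C:3]Br`, bromoethyne: C3 and C4 are joined by a triple bond, C3 carries the bromine and C4 the hydrogen.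

Now the right side, `C[N:1]1[C:3](Br)=[CH:4][N:8](c2ccccc2F)[N:6]1C`, a single neutral molecule with a ring of five atoms, three nitrogens and two carbons. Which end goes to which carbon? The new bond N1-C3 joins the methyl-bearing end of the chain to the bromine-bearing carbon, and the new bond N8-C4 joins the aryl-bearing end to the hydrogen-bearing carbon. What becomes of the multiple bonds you started with? N1-N6 drops to a single bond. C3-C4, triple on the left, stands as a double bond on the right. And the charges? As drawn, the product has no formal charge on any nitrogen.

Each reaction energy is the difference between the separate, relaxed molecules of the two sides: what the product side has, less what the reactant side has; the class is one in which two molecules become one; energies, geometries and harmonic frequencies alike come from B3LYP-D3(BJ)/def2-SVP, gas phase; 298.15 K, every species an ideal gas at 1 atm. The correction of this step is +15.6 kcal/mol: its reaction energy is -61.8 kcal/mol in electronic energy and -46.2 kcal/mol in free energy. By itself the entropy term is +13.0 kcal/mol: of two molecules' translation and rotation only one molecule's is left in the product; beside the entropy term stands +2.6 kcal/mol of zero-point energy and thermal enthalpy. Taking every class together, over 22,021 computed steps in which two molecules become one, none larger than 28 non-hydrogen atoms, the middle one of the corrections is +18.1 kcal/mol; four in five stay between +16.1 kcal/mol and +19.7 kcal/mol; a step of an unknown class can go by this: add 18.1 kcal/mol to its electronic reaction energy, give or take 2.0 kcal/mol. That margin comes from the classes counted, most of them cycloadditions, and does not hold for every class: many steps that join two molecules add only about 15 kcal/mol. Within the class, over 413 counted steps, the correction has its median at +17.3 kcal/mol; +15.5 kcal/mol to +18.9 kcal/mol holds four of five; this step's own correction lies inside that range. For a further step of the class: add 17.3 kcal/mol to its electronic reaction energy to obtain the one in free energy; margin 1.8 kcal/mol, as far as that range reaches from the median; what the margin covers is the correction's spread, not the error of a reaction energy. Here the rule by the count of molecules yields -43.7 kcal/mol and the calculation -46.2 kcal/mol: a gap of 2.5 kcal/mol, outside that rule's margin of 2.0 kcal/mol. The class's rule, worked likewise: -61.8 kcal/mol plus 17.3 kcal/mol gives -44.5 kcal/mol, 1.7 kcal/mol from the computed -46.2 kcal/mol, inside the class's margin of 1.8 kcal/mol; here the class's rule comes nearer.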